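Two groups mark the ends of the chain in `O=[C:4]=[CH:1]/[CH:8]=[CH:6]\[CH:2]=[CH:7]/c1ccco1>>O=[C:4]1[CH:1]=[CH:8][CH:6]=[CH:2][C@H:7]1c1ccco1`: C4 is the ketene carbon, bonded to the oxygen and double-bonded to C1, and C7 carries a furan ring and is double-bonded to C2. Between these ends, the chain is drawn with C1-C8 single, C8-C6 double and C6-C2 single. The two ends can reach each other through a new bond. C4-C7 forms. C4-C1 drops to a single bond, C8-C6 drops to a single bond, and C2-C7 drops to a single bond. C1-C8 rises to a double bond, and C6-C2 rises to a double bond. The product `O=C1C=CC=C[C@H]1c1ccco1` is drawn as a six-membered carbon ring with a ketone group, and the furan ring stands on the ring carbon next to that ketone group. The step drawn here, read from left to right, is a six-electron ring closure of a dienylketene to a cyclohexa-2,4-dienone.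

How high does the path climb to the saddle point between these two structures? How far does that number move from one level of theory to another, and how far does it move in a continuum solvent? One saddle point can carry several correct numbers under the name of barrier, so the convention has to come first. Here, energies are given in electronic energy at ωB97M-V/def2-TZVP//B3LYP-D3(BJ)/def2-SVP in the gas phase, unless something else is named, and a barrier is counted from the reactant at its lowest located minimum. The saddle point of this step stands at a barrier of 20.1 kcal/mol in electronic energy above the reactant at its lowest located minimum at ωB97M-V/def2-TZVP//B3LYP-D3(BJ)/def2-SVP in the gas phase.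

The structures can now stay as they are while the level of theory changes. On the geometries optimised at B3LYP-D3(BJ)/def2-SVP, the saddle point's and those of the minima on both sides, the barrier in electronic energy above the reactant at its lowest located minimum in the gas phase comes to 18.3 kcal/mol at B3LYP-D3(BJ)/def2-SVP, 17.2 kcal/mol at B3LYP-D3(BJ)/6-31G(d), 22.1 kcal/mol at ωB97X-D/def2-TZVP and 20.1 kcal/mol at ωB97M-V/def2-TZVP. Two of these values can also be read as shifts from the level that supplied the geometries. On the one side, in electronic energy in the gas phase, the change from B3LYP-D3(BJ)/def2-SVP to B3LYP-D3(BJ)/6-31G(d)//B3LYP-D3(BJ)/def2-SVP lowers the barrier, counted from the reactant at its lowest located minimum, by 1.1 kcal/mol. On the other side, in electronic energy in the gas phase, the change from B3LYP-D3(BJ)/def2-SVP to ωB97X-D/def2-TZVP//B3LYP-D3(BJ)/def2-SVP raises the barrier, counted from the reactant at its lowest located minimum, by 3.8 kcal/mol.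

The continuum models come last. Going from the gas phase to a conductor-like polarizable continuum model of acetonitrile at B3LYP-D3(BJ)/def2-SVP, in electronic energy, moves the barrier, counted from the reactant at its lowest located minimum, by 0.4 kcal/mol, which counts as about the same. With the second model, going from the gas phase to the SMD (solvation model based on density) continuum model of acetonitrile at B3LYP-D3(BJ)/def2-SVP, in electronic energy, moves the barrier, counted from the reactant at its lowest located minimum, by 0.4 kcal/mol, which counts as about the same. Two further shifts complete the series. Going from the gas phase to a conductor-like polarizable continuum model of toluene at B3LYP-D3(BJ)/def2-SVP, in electronic energy, moves the barrier, counted from the reactant at its lowest located minimum, by 0.2 kcal/mol, which counts as about the same. With the second model, going from the gas phase to the SMD (solvation model based on density) continuum model of toluene at B3LYP-D3(BJ)/def2-SVP, in electronic energy, moves the barrier, counted from the reactant at its lowest located minimum, by 0.1 kcal/mol, which counts as about the same.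

What remains is where the step leads, from the open chain to the ring. The step has a reaction energy of -21.2 kcal/mol in electronic energy between the minima at the two ends of the path at B3LYP-D3(BJ)/def2-SVP in the gas phase. It also has a reaction energy of -24.5 kcal/mol in electronic energy between the minima at the two ends of the path at ωB97M-V/def2-TZVP//B3LYP-D3(BJ)/def2-SVP in the gas phase.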